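How do the bonds change in the step `N[C@H:4]([NH:8]O)[CH2:6][OH:5]>>N[C@@H:4]([OH:5])[CH2:6][NH:8]O`, and how is its barrier corrected?

The ring of atoms in which the bonds change is, at the saddle point, the ring of four atoms C4, N8, C6 and O5. The class of this step gathers steps that start from one molecule, drawn from two public data sets and recomputed at one level, in each of which, as here, a carbon-nitrogen bond forms, a carbon-oxygen bond forms, a carbon-nitrogen bond breaks and a carbon-oxygen bond breaks. The sorting looks at the changing bonds and at which of them share an atom, at nothing beyond in the molecule; the members hold up to 9 non-hydrogen atoms.

The reactant is one neutral open-chain molecule with a backbone of two carbons, C4 and C6, joined by a bond. C4 is a stereocentre and bears four different neighbours: an amino group, one hydrogen, C6 and N8. N8 is the nitrogen of a hydroxylamine unit: it carries one hydrogen and a hydroxyl group, and it is bonded to the backbone through C4-N8. C6 is a methylene carbon with two hydrogens, and its remaining neighbour is the hydroxyl oxygen O5, attached through C6-O5. O5 carries one hydrogen. In the step, C4-N8 breaks and C6-O5 breaks, while C4-O5 forms and C6-N8 forms. In the product, C4 bears the amino group and the hydroxyl group of O5, and the methylene carbon C6 bears N8 with its hydroxyl group.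

In this class one molecule passes through the saddle point; its barriers here are measured from the minimum at the reactant end of the path, at B3LYP-D3(BJ)/def2-SVP, gas phase, on that level's own geometries and harmonic frequencies. The energy that vibrations keep at absolute zero, the zero-point energy, differs between starting point and saddle point: that difference is added to the electronic barrier. A correction of -4.1 kcal/mol leads from this step's barrier of 83.8 kcal/mol in electronic energy to 79.7 kcal/mol with zero-point energy. Four in five of 104 counted steps of the class show a correction from -4.6 kcal/mol to -2.8 kcal/mol, median -4.0 kcal/mol; this step's correction lies inside that range. With 4.0 kcal/mol taken off, the electronic barrier met the barrier with zero-point energy within 1.2 kcal/mol in at least four of five counted steps; the same serves for a further step of the class. The rule's answer for this step is 79.8 kcal/mol, the calculated barrier 79.7 kcal/mol; they part by 0.1 kcal/mol: inside the margin.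

How often such an estimate holds was counted on some computed cases of the class; for further cases it may hold less often.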